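`CC(C)[c:4]1[n:3][n:8][n:5](C)[n:9]1`

A: An isopropyl group sits on C4 and a methyl group on N5 of this five-membered ring, and N9 stands between those two atoms: `CC(C)[c:4]1[n:3][n:8][n:5](C)[n:9]1>>CC(C)[C:4]#[N+:9][N-:5]C.[N:3]#[N:8]`. As drawn, from left to right, this step is a loss of dinitrogen from a 2,5-disubstituted tetrazole to a nitrile imine.

B: Which ring bonds break?

A: C4-N3 and N5-N8 break. N3 and N8 leave as dinitrogen. C4, N9 and N5 stay joined as a chain, with C4 triply bonded to N9 as drawn, a formal positive charge on N9 and a formal negative charge on N5.

B: What should one expect from the structures alone?

A: The forecaster reasoned that opening this ring would cost a great deal of energy, and it reasoned that the nitrile imine left behind would be costly too.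

B: And the two bonds?

A: The forecaster judged N5-N8 to be the weakest link of the ring, a single bond between two nitrogens. The forecaster thought C4-N3 stronger, with some double-bond character inside the ring. N5-N8 should stretch first, and C4-N3 should finish breaking only as the dinitrogen departs.

B: And the place of the transition state on the way?

A: The forecaster reasoned that a strongly uphill step should have a transition state resembling the products, so it concluded that the transition state would be late. The two ruptures would pass through one transition state with no intermediate, so the path should run in one stage.

B: Then to the calculation. On what terms do we read it?

A: What follows is electronic energy at B3LYP-D3(BJ)/def2-SVP in the gas phase wherever nothing else is named, with each barrier counted from the minimum at the reactant end of the path. Bond orders are Wiberg bond orders in the IAO basis.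

B: Where does the transition state lie?

A: The transition state comes at 55% of the stretch of the path in which the bonds change.

B: Which atoms do I watch at that point?

A: The pairs drawn as breaking, C4-N3 and N5-N8: at 55% of the stretch of the path in which the bonds change the electronic energy at B3LYP-D3(BJ)/def2-SVP in the gas phase is 44.2 kcal/mol above the minimum at the reactant end of the path, with C4-N3 at 1.82 Å (bond order 0.51), N5-N8 at 2.13 Å (0.35).

B: Do the two bonds change together or one after the other?

A: C4-N3 is half changed at 48% of the stretch of the path in which the bonds change, and N5-N8 is half changed at 33% of that stretch. The blind forecast that N5-N8 would change before C4-N3 along the path has the numbers leaning for it: they put N5-N8 ahead, though not by enough on every measure for a firm call.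

B: How far along is that saddle point by the bond changes themselves?

A: The blind forecast that the transition state would be late holds: judged by how far the bond changes have come at the transition state, 68% on average (under 40% early, over 60% late), the transition state is late; the per cent of the stretch says where it lies on the way, which is another measure.

B: And the shape of the whole path?

A: The blind forecast that the path would run in one stage holds: the path runs in one stage.

B: How high is the barrier?

A: The calculation gives a barrier in electronic energy above the minimum at the reactant end of the path at ωB97M-V/def2-TZVP//B3LYP-D3(BJ)/def2-SVP in the gas phase that comes to 51.0 kcal/mol. Beside it stands a barrier in electronic energy above the minimum at the reactant end of the path at B3LYP-D3(BJ)/def2-SVP in the gas phase that comes to 44.2 kcal/mol. The blind forecast of 42.0 kcal/mol for the barrier in electronic energy above the minimum at the reactant end of the path at B3LYP-D3(BJ)/def2-SVP in the gas phase came out 2.2 kcal/mol too low.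

B: Where do C4-N3 and N5-N8 stand on the far side of the saddle point?

A: At 99% of the stretch of the path in which the bonds change the electronic energy at B3LYP-D3(BJ)/def2-SVP in the gas phase is 31.5 kcal/mol above the minimum at the reactant end of the path, with C4-N3 at 2.48 Å (bond order 0.07), N5-N8 at 2.53 Å (0.08). The point at 99% of that stretch is not the path's end: its energy stands 6.4 kcal/mol above the minimum at the product end of the path. The step carries a 25.1 kcal/mol reaction energy in electronic energy between the minima at the two ends of the path at B3LYP-D3(BJ)/def2-SVP in the gas phase.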